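`c1ccc([C@@H:1]([O:9][CH:5]=[CH2:7])[CH:6]=[CH2:2])cc1>>c1ccc(/[CH:1]=[CH:6]/[CH2:2][CH2:7][CH:5]=[O:9])cc1`

`CC(C)[C@H:1]([O:9][CH:5]=[CH2:7])[CH:6]=[CH2:2]>>CC(C)/[CH:1]=[CH:6]/[CH2:2][CH2:7][CH:5]=[O:9]`

One class holds both reactions shown: taken from left to right as drawn, either one is a Claisen-type [3,3]-sigmatropic rearrangement of an allyl vinyl or allyl aryl ether, sulfide or amine.

The single change between the two structures is the group on C1: a phenyl ring in the phenyl member, an isopropyl group in the isopropyl member. On the left-hand side of each reaction stands an ether in which O9 links C1 to the vinyl carbons C5 and C7, with C7 as the terminal methylene; C1 also bears a second vinyl unit, made up of C6 and its terminal methylene C2. On the right-hand side stands an open-chain aldehyde, with O9 as the carbonyl oxygen on C5 and the chain running from C5 through C7, C2 and C6 to C1. In both members the right-hand side has a new bond C7-C2, and O9-C1 is lost. C5-O9 rises to a double bond, and C1-C6 rises to a double bond, drawn trans. C7-C5 drops to a single bond, and C6-C2 drops to a single bond. The changed group sits on C1 on each side, directly on an atom whose bonds change: on the left-hand side C1 is the ether carbon that holds O9, and on the right-hand side it is one end of the carbon-carbon double bond to C6.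

Which member has the lower, that is the more negative, reaction energy is said only for differences above 1.0 kcal/mol; for both members the reaction energy is taken between the reactant and the product, each at its lowest located minimum, right-hand side less left-hand side; the reaction energies compared are electronic ones, from the single level B3LYP-D3(BJ)/def2-SVP; the same structures, those optimised in the gas phase, are used in both media.

For the reaction energy in the gas phase the calculation returns -20.8 kcal/mol for the phenyl member and -16.9 kcal/mol for the isopropyl member; the difference comes to 3.9 kcal/mol, and the lower value belongs to the phenyl member.

In a conductor-like polarizable continuum model of toluene, -21.9 kcal/mol is computed as the reaction energy of the phenyl member, -17.8 kcal/mol as that of the isopropyl member; the difference comes to 4.1 kcal/mol, and the lower value belongs to the phenyl member.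

Run the isopropyl member's reaction forwards and the phenyl member's backwards, on paper: the energy of that exchange is the isopropyl member's reaction energy less the phenyl member's.

On going from the gas phase to the conductor-like model of toluene the reaction energy of the phenyl member shifts by -1.1 kcal/mol, the one of the isopropyl member by -0.9 kcal/mol; that takes the difference from +3.9 kcal/mol to +4.1 kcal/mol: a change of 0.2 kcal/mol.

From 1,515 reactions of this class 1,477 pairs were formed and counted: this change of medium shifts a reaction energy by 0.6 kcal/mol and the difference within a pair by 0.3 kcal/mol, median sizes; in eight pairs out of ten the difference changes by at most 0.6 kcal/mol; 1,083 pairs can be ranked in the gas phase, and in the conductor-like model of toluene the ranking is unchanged in 1,015, reversed in none and lost, as too close, in 68; that count includes this pair.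

For a pair of the class that was not counted, carry the difference in the gas phase over unchanged; eight times out of ten the difference in the conductor-like model of toluene lies within 0.6 kcal/mol of that; in 1,015 of the 1,083 ranked pairs the lower member stays the same; for a single reaction energy the median shift is 0.6 kcal/mol, two times the difference's 0.3 kcal/mol or more; agreement between the two settings is counted; the accuracy of the continuum model is a separate matter.

This pair: a change of 0.2 kcal/mol in the difference, within the 0.6 kcal/mol that covers eight pairs in ten; and the phenyl member keeps the lower reaction energy from the gas phase to the conductor-like model of toluene.

How often such an estimate holds was counted on some computed cases of the class; for further cases it may hold less often.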